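`C[C:3](=O)[NH:4][C@@H:7](O)[CH:6](C)C`

Question: what happens to the bonds of this molecule as it splits into two molecules, and what stands at each reacting atom?

The bonds change in a ring of four atoms at the saddle point, C3, N4, C7 and C6, in this reaction: `C[C:3](=O)[NH:4][C@@H:7](O)[CH:6](C)C>>[H]/[N:4]=[CH:7]\O.C[C:3](=O)[CH:6](C)C`. Sorted by what happens to the bonds, this step stands with steps that start from one molecule, from two public data sets, recomputed at one level, in which likewise a carbon-carbon bond forms, a carbon-carbon bond breaks, a carbon-nitrogen bond breaks and a carbon-nitrogen single bond becomes a double bond. Membership goes by the changing bonds and by which of them share an atom, not by what else the molecule bears; the largest member has 10 non-hydrogen atoms.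

The reactant is a secondary amide whose nitrogen, N4, carries an acetyl group and a substituted carbon. C3 is the amide carbonyl carbon; beyond N4 it bears a methyl group and the carbonyl oxygen. N4 bears one hydrogen. C7 is a stereocentre bearing a hydroxyl group and one hydrogen, and it is bonded to both N4 and C6. C6 is the methine carbon of an isopropyl group, with two methyl groups and one hydrogen. C7-C6 breaks and N4-C3 breaks, which parts the C7-N4 unit from the isopropyl and acetyl groups. C6-C3 forms, and C7-N4 rises to a double bond. One product is methyl isopropyl ketone, in which C3 now bears C6 beside its methyl group and carbonyl oxygen. The other is formimidic acid, in which C7 bears the hydroxyl group, one hydrogen and the double bond to N4, and N4 bears one hydrogen.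

In this class one molecule passes through the saddle point; its barriers here are measured from the minimum at the reactant end of the path, at B3LYP-D3(BJ)/def2-SVP, on that level's own geometries and harmonic frequencies, the gas ideal at 1 atm, 298.15 K. To the electronic barrier are added the changes in zero-point energy and thermal enthalpy and the entropy term, which is minus the temperature times the change in entropy. A correction of -2.0 kcal/mol leads from this step's barrier of 91.1 kcal/mol in electronic energy to 89.1 kcal/mol in free energy. Counted over 151 of the class's steps, the correction has a median of -3.0 kcal/mol; the middle four fifths reach from -4.1 kcal/mol to -1.5 kcal/mol; the step told here lies inside that range. To estimate a further step of this class, take 3.0 kcal/mol off its electronic barrier and expect to be within 1.5 kcal/mol, as for at least four in five counted steps. On this step the rule predicts 88.1 kcal/mol, the calculation finds 89.1 kcal/mol, 1.0 kcal/mol away, inside the margin.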